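`O=[C:6]=[C:5](F)F.CC[C:7]#[C:1]OC(F)(F)F`

Two bonds have to be made, C5-C1 and C6-C7, and no bond is drawn as broken. The reaction as drawn is `O=[C:6]=[C:5](F)F.CC[C:7]#[C:1]OC(F)(F)F>>CC[C:7]1=[C:1](OC(F)(F)F)[C:5](F)(F)[C:6]1=O`. The step drawn here, read from left to right, is a [2+2] cycloaddition of a ketene with an alkyne to a cyclobutenone. On the left stand two partners. In the ketene, C6 carries the oxygen atom and is doubly bonded to C5, which bears two fluorine atoms. In the alkyne, C7 bears an ethyl group and C1 bears the oxygen of a trifluoromethoxy group, with a triple bond between C7 and C1. The new bonds join C6 to C7 and C5 to C1, so the carbon with the ethyl group becomes the ring neighbour of the carbonyl carbon, and the carbon with the two fluorine atoms becomes the ring neighbour of the carbon with the trifluoromethoxy group. The product holds a four-membered ring. Each partner thus gives two carbon atoms to the ring. Two drawn bonds also change: C5-C6 drops to a single bond, and C7-C1 drops from a triple to a double bond. What remains open is the course of these changes along the path, and how high it climbs.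

What follows is electronic energy at B3LYP-D3(BJ)/def2-SVP in the gas phase, with each barrier counted from the complex of the two partners, wherever nothing else is named. By bond order is meant the Wiberg bond order in the IAO basis, by charge the IAO charge. Do C5-C1 and C6-C7 change together, or one after the other? Along the path C6-C7 changes before C5-C1. For each of the two bonds the calculation marks a midpoint. C6-C7 is half changed at 19% of the stretch of the path in which the bonds change, and C5-C1 is half changed at 57% of that stretch. The path runs in two stages through a single transition state, with no minimum between them.

Where does the transition state lie? 15% of the stretch of the path in which the bonds change lies before the transition state. C6-C7 and C5-C1 are the bonds to look at there: once 15% of the stretch of the path in which the bonds change lies behind, the electronic energy at B3LYP-D3(BJ)/def2-SVP in the gas phase has come to 7.7 kcal/mol above the complex of the two partners; C5-C1 measures 2.85 Å (bond order 0.06), C6-C7 measures 1.94 Å (0.37). The calculation gives a barrier that comes to 7.7 kcal/mol in electronic energy above the complex of the two partners at B3LYP-D3(BJ)/def2-SVP in the gas phase; beside it stands a barrier that comes to 10.0 kcal/mol in electronic energy above the complex of the two partners at ωB97M-V/def2-TZVP//B3LYP-D3(BJ)/def2-SVP in the gas phase. How far have the two forming bonds come at this saddle point? The two forming bonds have made 21% of their change in bond order at the transition state, on average: by that measure (under 40% early, over 60% late) it is early; where it lies on the way, in per cent of the stretch, is another measure. Which of the two has come further? At the transition state, C5-C1 is less advanced than C6-C7.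

Then C5-C1 is the bond to look at: once 76% of the stretch of the path in which the bonds change lies behind, the electronic energy at B3LYP-D3(BJ)/def2-SVP in the gas phase has come to 22.0 kcal/mol below the complex of the two partners; C5-C1 measures 1.90 Å (bond order 0.71), C6-C7 measures 1.50 Å (0.94). From the point at 76% of that stretch the energy has 56.3 kcal/mol yet to fall to the minimum at the product end of the path. The whole step has a -78.3 kcal/mol reaction energy in electronic energy between the minima at the two ends of the path at B3LYP-D3(BJ)/def2-SVP in the gas phase.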